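`C/[N:2]=[C:8](\N)[CH:9](O)[C:7](=O)O`

Ring of atoms where the bonds change: N2, C8, C9 and C7, four atoms at the saddle point of this step, `C/[N:2]=[C:8](\N)[CH:9](O)[C:7](=O)O>>C[N:2]([C:7](=O)O)/[C:8](N)=[CH:9]\O`. The class of this step gathers steps that start from one molecule, drawn from a public data set and recomputed at one level, in each of which, as here, a carbon-nitrogen bond forms, a carbon-carbon bond breaks, a carbon-carbon single bond becomes a double bond and a carbon-nitrogen double bond becomes a single bond. The sorting looks at the changing bonds and at which of them share an atom, at nothing beyond in the molecule; the members hold up to 10 non-hydrogen atoms.

Reactant, atom by atom. It is an amidine: C8 carries an amino group and C9, and has a double bond to N2. N2 carries a methyl group, drawn on the same side of that double bond as the amino group. C9 is a saturated carbon with one hydrogen, a hydroxyl group and C7 on it, alongside C8. C7 is the carbon of a carboxylic acid group, with its carbonyl oxygen and its hydroxyl group. C7 and N2 share no bond in the reactant; the path between them runs through C9 and C8.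

C9-C7 breaks and C7-N2 forms, so the carboxyl group ends up on nitrogen. C8-N2 drops to a single bond and C9-C8 rises to a double bond. In the product N2 is a carbamic acid nitrogen, bearing the methyl group, the carboxyl group and C8. C9 is now an enol carbon, and the new double bond is drawn with N2 and the hydroxyl oxygen on the same side.

One level throughout, B3LYP-D3(BJ)/def2-SVP, gas phase, geometries and harmonic frequencies included; in this class one molecule passes through the saddle point; each barrier is taken from the minimum at the reactant end of the path. Zero-point energy is what a molecule's vibrations keep at absolute zero; a barrier takes in its change from starting point to saddle point. This step has an electronic barrier of 49.4 kcal/mol; with zero-point energy it stands at 48.0 kcal/mol: a correction of -1.4 kcal/mol. -2.1 kcal/mol is the median correction over 281 of the class's steps, and -3.2 kcal/mol to -1.4 kcal/mol holds four in five of them; the step told here lies at the upper end of that range. To estimate a further step of this class, take 2.1 kcal/mol off its electronic barrier and expect to be within 1.1 kcal/mol, as for at least four in five counted steps. 49.4 kcal/mol less 2.1 kcal/mol leaves 47.3 kcal/mol; computed: 48.0 kcal/mol; the gap, 0.7 kcal/mol, lies inside the margin.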